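The reaction as drawn is `C[C:3]#[C:1]C.c1cc(O[BH:7]Oc2ccoc2)co1>>C/[C:3](=[CH:1]\C)[B:7](Oc1ccoc1)Oc1ccoc1`, and its reacting atoms carry only a few groups. C1 and C3 are the two carbons of the triple bond in the alkyne `C[C:3]#[C:1]C`, and each bears one methyl group. The two ends of this alkyne are alike as drawn, and the labels alone tell C1 from C3. The borane `[BH:7](Oc1ccoc1)Oc1ccoc1` has a three-coordinate boron, B7, which carries H7 and two oxygen atoms. Each of these oxygen atoms links B7 to a furan, a five-membered ring with one ring oxygen, and the carbon it joins is one atom removed from that ring oxygen. The two groups on boron are identical as drawn, and no atom in either reactant has a formal charge. As drawn, from left to right, this step is a hydroboration of an alkyne by a free monomeric borane, boron and hydrogen adding to one side over four centres. Two bonds form and one breaks. C3-B7 forms, joining boron to one alkyne carbon, and C1-H7 forms at the other alkyne carbon. B7-H7 breaks, which takes the hydrogen from boron. The triple bond C3-C1 becomes a double bond. In the product `C/[CH:1]=[C:3](\C)[B:7](Oc1ccoc1)Oc1ccoc1`, C3 bears a methyl group and B7, and C1 bears a methyl group and the former H7. The drawing places the two methyl groups cis across the new double bond, with B7 and H7 cis to each other. Gas phase, electronic energies, barriers from the separated molecules; the geometries come from B3LYP-D3(BJ)/def2-SVP. At B3LYP/def2-SVP this step's barrier is 28.1 kcal/mol, at B3LYP-D3(BJ)/def2-SVP 19.3 kcal/mol: a move by -8.8 kcal/mol. In its class the 126 steps computed alike have a median move of -6.3 kcal/mol; eight of ten moves range from -8.4 kcal/mol to -5.3 kcal/mol: this step lies under the lower end of that span. Take what B3LYP/def2-SVP gives for the barrier of a next step computed alike, add the class's median, and the result estimates the B3LYP-D3(BJ)/def2-SVP barrier within an allowance of 2.1 kcal/mol: for eight of ten or more of the counted steps the allowance was enough. By themselves this step's two barriers differ by 8.8 kcal/mol; the sum comes to 21.8 kcal/mol with the median, 2.5 kcal/mol away: outside the allowance. The 126 steps counted include this step.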